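Both paths start from the same two molecules: the chloroketene `O=[C:6]=[CH:4]Cl` and the aldehyde `N#Cc1cccc([CH:9]=[O:2])c1`, a benzaldehyde with a cyano group on its ring. Both also make the same two new bonds. C4, the ketene carbon that carries the chlorine, joins C9, the aldehyde carbon, and C4-C9 forms. C6, the carbonyl carbon of the ketene, joins the aldehyde oxygen O2, and C6-O2 forms. C4-C6 drops to a single bond, and C9-O2 drops to a single bond. C6 keeps its outer oxygen, which becomes the lactone carbonyl, and the aromatic ring and its cyano group stay untouched. The product is a four-membered lactone ring.

The fork is a matter of stereochemistry. One path goes to the cis lactone `N#Cc1cccc([C@H:9]2[O:2][C:6](=O)[C@H:4]2Cl)c1`, the other to the trans lactone `N#Cc1cccc([C@H:9]2[O:2][C:6](=O)[C@@H:4]2Cl)c1`. As drawn, the two products keep the same sense at C9 and differ in the sense at C4.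

For the charges that come up later, by bond order is meant the Wiberg bond order in the IAO basis, by charge the IAO charge, at B3LYP-D3(BJ)/def2-SVP. Anyone who needs one isomer has three questions here. How far has each new bond come at each transition state? How high is each barrier? What sets the two transition states apart?

Take the cis lactone path first. The calculation finds 2.46 Å for C4-C9 and 1.72 Å for C6-O2 at the transition state of the cis lactone path. At the transition state of the cis lactone path, C6-O2 is further along than C4-C9. The trans lactone path has the same two bonds to look at, and its optimised structure has 2.57 Å for C4-C9 and 1.66 Å for C6-O2 at the transition state of the trans lactone path. At the transition state of the trans lactone path, C4-C9 is less advanced than C6-O2. Where do these structures sit on the way from the starting molecules to the lactone? In the calculation, the transition state is early in both paths.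

Now the energies. Throughout, energies are given in electronic energy at ωB97M-V/def2-TZVP//B3LYP-D3(BJ)/def2-SVP in the gas phase, unless something else is named, and a barrier is counted from the separated molecules. With both paths on that footing, going from the trans lactone path to the cis lactone path raises the barrier in electronic energy above the separated molecules at ωB97M-V/def2-TZVP//B3LYP-D3(BJ)/def2-SVP in the gas phase by 1.9 kcal/mol, from 16.9 kcal/mol to 18.8 kcal/mol. In the calculation, the trans lactone path is favoured over the cis lactone path, of the paths computed. As for the two lactones themselves, the reaction energy in electronic energy between the separate, relaxed molecules of the two sides at ωB97M-V/def2-TZVP//B3LYP-D3(BJ)/def2-SVP in the gas phase on the trans lactone path, -34.7 kcal/mol, and that on the cis lactone path, -34.6 kcal/mol, are about the same.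

What differs between the two transition states, then? The atoms of the forming ring are the place to look. At the ketene carbon that carries the chlorine, the charge on C4 at the transition state of the trans lactone path, -0.34 e, is more negative than that at the transition state of the cis lactone path, -0.31 e. At the carbonyl carbon of the ketene, the charge on C6 at the transition state of the trans lactone path, 0.43 e, and that at the transition state of the cis lactone path, 0.44 e, are about the same. At the aldehyde oxygen, the charge on O2 at the transition state of the trans lactone path, -0.32 e, is more positive than that at the transition state of the cis lactone path, -0.38 e.

For a second energy on the same two structures, the barrier in electronic energy above the separated molecules at B3LYP-D3(BJ)/def2-SVP in the gas phase on the cis lactone path, 12.9 kcal/mol, is higher than that on the trans lactone path, 10.4 kcal/mol.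

Does the C4-C9 distance at the transition state go along with the barrier here?

In this pair the lower barrier in electronic energy above the separated molecules at ωB97M-V/def2-TZVP//B3LYP-D3(BJ)/def2-SVP in the gas phase goes with the longer C4-C9 distance at the transition state.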